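We start from the frontier orbitals of two molecules: partner A is `CC[C:2]#[N+:8][N-:7]C`, which bears C2, N7 and N8, and partner B is `[N:3]#[C:5]C1OCCO1`, which bears N3 and C5. The calculation places the HOMO of partner A at -5.7 eV at B3LYP-D3(BJ)/def2-SVP and the LUMO of partner A at -0.2 eV at B3LYP-D3(BJ)/def2-SVP. Across from them stand the HOMO of partner B at -8.1 eV at B3LYP-D3(BJ)/def2-SVP and the LUMO of partner B at 0.2 eV at B3LYP-D3(BJ)/def2-SVP.

Which filled orbital faces which empty one across the narrower gap? Here, the gap from the HOMO of partner A to the LUMO of partner B at B3LYP-D3(BJ)/def2-SVP, 5.8 eV, is smaller than the gap from the HOMO of partner B to the LUMO of partner A at B3LYP-D3(BJ)/def2-SVP, 7.9 eV.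

What are these orbitals asked to do? The step as drawn is `CC[C:2]#[N+:8][N-:7]C.C1COC([C:5]#[N:3])O1>>CC[c:2]1[n:8][n:7](C)[c:5](C2OCCO2)[n:3]1`. The step drawn here, read from left to right, is a 1,3-dipolar cycloaddition of a nitrile imine to a nitrile.

Now the drawn atoms. In partner A, an ethyl group sits on C2, which is triple-bonded to N8; N8 bears the positive formal charge, and N7, with its methyl group, bears the negative one. In partner B, C5 is triple-bonded to N3, and C5 hangs on a ring carbon flanked by two oxygens. The new bonds are C2-N3 and N7-C5. The product as drawn holds a new five-membered ring with three nitrogens.

To follow these bonds, a convention is needed: charges are IAO charges and bond orders are Wiberg bond orders in the IAO basis, at B3LYP-D3(BJ)/def2-SVP.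

Do the two new bonds form in the same stretch of the path, and how long are they at the saddle point? The optimised structure has C2-N3 at 2.27 Å and N7-C5 at 2.19 Å at the transition state. For the bond orders, the bond order of C2-N3 at the transition state, 0.20, and that of N7-C5, 0.24, are about the same. The multiple bonds of the two partners show a bond order of 2.15 for C2-N8 at the transition state and a bond order of 2.63 for N3-C5. In this structure, on average the two forming bonds stand at 17% of their change in bond order. Along the whole route, along the path N7-C5 and C2-N3 change together.

Where does this point lie between the two ends? In the calculation, the transition state is early.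

How does charge shift at the atoms of the gap-facing pair? The nitrogen of partner B goes through a charge of -0.24 e on N3 at the reactant end of the path and a charge of -0.30 e on N3 at the transition state. The carbon of partner A goes through a charge of -0.02 e on C2 at the reactant end of the path and a charge of 0.10 e on C2 at the transition state.

Energies enter at this point, and barriers are counted from the separated molecules; unless something else is named they are given in electronic energy, in the gas phase, at ωB97M-V/def2-TZVP//B3LYP-D3(BJ)/def2-SVP.

What does it cost to bend each partner into shape? On this question, the electronic distortion energy of partner A at B3LYP-D3(BJ)/def2-SVP in the gas phase, 13.0 kcal/mol, is larger than that of partner B, 4.4 kcal/mol. Set against that cost is an electronic interaction energy of -18.4 kcal/mol between the two distorted partners at the transition state at B3LYP-D3(BJ)/def2-SVP in the gas phase.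

How high is the barrier? The calculation arrives at a 2.6 kcal/mol barrier in electronic energy above the separated molecules at ωB97M-V/def2-TZVP//B3LYP-D3(BJ)/def2-SVP in the gas phase.

Where does the step end? It closes with a -91.6 kcal/mol reaction energy in electronic energy between the separate, relaxed molecules of the two sides at ωB97M-V/def2-TZVP//B3LYP-D3(BJ)/def2-SVP in the gas phase.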